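We begin with a ring that carries a trifluoromethoxy group and an azide group on neighbouring carbons: `FC(F)(F)O[C:6]1=[CH:2]CCC[C@@H:4]1[N:1]=[N+:9]=[N-:8]>>FC(F)(F)O[C:6]1=[CH:4]CCC[C@H:2]1[N:8]=[N+:9]=[N-:1]`. Reading the labels, C4 holds the azide through N1 and bears one hydrogen, while C6 holds the oxygen of the trifluoromethoxy group and is drawn double to C2, which bears one hydrogen. The azide chain runs N1, N9, N8, and N8 is its terminal atom. The ring itself has six carbon atoms. Comparing the two sides, N8-C2 forms and N1-C4 breaks, while C4-C6 rises to a double bond and C6-C2 drops to a single bond.

The step drawn here, read from left to right, is a [3,3]-sigmatropic shift of an allylic azide (Winstein rearrangement). The two sides of this step are mirror images of one molecule, which a drawing without stereo marks does not show: the step is degenerate.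

Four things are open, and we write them up as questions. How high is the barrier? From which point do we count it? How far does the number move when we keep the structures and change the method for the energy? And where does the step lead?

Before any energy goes on the board, we fix one convention: unless something else is named, an energy here is an electronic energy at ωB97M-V/def2-TZVP on geometries from B3LYP-D3(BJ)/def2-SVP in the gas phase, and a barrier is counted from the reactant at its lowest located minimum. The climb to the saddle point comes out as a barrier in electronic energy above the reactant at its lowest located minimum at ωB97M-V/def2-TZVP//B3LYP-D3(BJ)/def2-SVP in the gas phase that comes to 27.6 kcal/mol.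

Now the starting point of the count. This step has one molecule on each side, so no separated partners enter it. The path does have a minimum at its reactant end, and that minimum is a starting point of its own. Counted from there, the saddle point carries a barrier in electronic energy above the minimum at the reactant end of the path at ωB97M-V/def2-TZVP//B3LYP-D3(BJ)/def2-SVP in the gas phase that comes to 27.1 kcal/mol.

Next we hold the structures still and change the method alone. Keeping the structures of the saddle point and of the minima on both sides as B3LYP-D3(BJ)/def2-SVP gave them, the barrier in electronic energy above the reactant at its lowest located minimum in the gas phase is 25.9 kcal/mol at B3LYP-D3(BJ)/def2-SVP, 22.8 kcal/mol at B3LYP-D3(BJ)/def2-TZVP, 28.6 kcal/mol at M06-2X/6-31G(d), 26.2 kcal/mol at PBE0-D3(BJ)/def2-TZVP and 27.6 kcal/mol at ωB97M-V/def2-TZVP.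

Three of these methods we can now set beside the one that produced the geometries. We begin with the basis set change: set against B3LYP-D3(BJ)/def2-SVP, B3LYP-D3(BJ)/def2-TZVP//B3LYP-D3(BJ)/def2-SVP lowers the barrier, counted from the reactant at its lowest located minimum, by 3.1 kcal/mol, both in electronic energy in the gas phase. Then we turn to the second entry: set against B3LYP-D3(BJ)/def2-SVP, M06-2X/6-31G(d)//B3LYP-D3(BJ)/def2-SVP raises the barrier, counted from the reactant at its lowest located minimum, by 2.7 kcal/mol, both in electronic energy in the gas phase. The third entry completes the comparison: set against B3LYP-D3(BJ)/def2-SVP, PBE0-D3(BJ)/def2-TZVP//B3LYP-D3(BJ)/def2-SVP moves the barrier, counted from the reactant at its lowest located minimum, by 0.3 kcal/mol, which counts as about the same, both in electronic energy in the gas phase.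

That leaves the question of where the step leads. The step ends with a reaction energy of 0.0 kcal/mol in electronic energy between the minima at the two ends of the path at ωB97M-V/def2-TZVP//B3LYP-D3(BJ)/def2-SVP in the gas phase. The path also shows a reaction energy of 0.0 kcal/mol in electronic energy between the minima at the two ends of the path at B3LYP-D3(BJ)/def2-SVP in the gas phase.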